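`C[C:4](C)=[CH:7]O.C=[CH:5][NH2:6]`

The ring of reacting atoms at the saddle point holds four atoms, C4, C5, N6 and C7, and it belongs to this reaction: `C[C:4](C)=[CH:7]O.C=[CH:5][NH2:6]>>C=[CH:5][C:4](C)(C)[C@@H:7](O)[NH2:6]`. The class of this step gathers steps that start from two molecules, drawn from a public data set and recomputed at one level, in each of which, as here, a carbon-carbon bond forms, a carbon-nitrogen bond forms, a carbon-nitrogen bond breaks and a carbon-carbon double bond becomes a single bond. The sorting looks at the changing bonds and at which of them share an atom, at nothing beyond in the molecules; the members hold up to 10 non-hydrogen atoms.

Start with the left-hand molecule, `C[C:4](C)=[CH:7]O`, an enol. C4 carries two methyl groups and is double-bonded to C7, and C7 carries a hydroxyl group and one hydrogen. The partner, `C=[CH:5][NH2:6]`, is vinylamine. C5 carries one hydrogen, a double bond to a terminal methylene carbon, and the amino nitrogen N6, which has two hydrogens. Neither molecule carries a formal charge, and neither contains a ring.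

Going round the four atoms: C4-C5 forms, joining the dimethyl-substituted carbon of the enol to the nitrogen-bearing carbon of the amine. N6-C5 breaks, which detaches the nitrogen from the vinyl unit. C7-N6 forms and puts that nitrogen on the hydroxyl-bearing carbon. C4-C7 drops to a single bond. The product, `C=[CH:5][C:4](C)(C)[C@H:7]([NH2:6])O`, is one open-chain molecule with two new bonds: C4 now bears two methyl groups, C7 and a vinyl group attached through C5, and C7 bears the hydroxyl group, the amino group and one hydrogen, as a stereocentre drawn with one defined configuration.

In this class two molecules meet at the saddle point; level, geometries and harmonic frequencies: B3LYP-D3(BJ)/def2-SVP; ideal gases, 298.15 K, 1 atm each; barriers count from the separated molecules. A free energy of activation holds more than the electronic barrier: the changes in zero-point energy and thermal enthalpy, and the entropy change times minus the temperature. +13.8 kcal/mol: that is the correction of this step, whose barrier is 56.4 kcal/mol in electronic energy and 70.2 kcal/mol in free energy. Two molecules become one unit at the saddle point, so free motion turns into vibration: the entropy term alone comes to +14.1 kcal/mol. 210 steps of the class are counted: their median correction is +14.1 kcal/mol, and four of five run from +12.6 kcal/mol to +15.5 kcal/mol; this step's correction lies inside that range. A margin of 1.5 kcal/mol around the electronic barrier plus 14.1 kcal/mol took in at least four in five of these steps: keep it for a further step. 56.4 kcal/mol plus 14.1 kcal/mol makes 70.5 kcal/mol; computed: 70.2 kcal/mol; the gap, 0.3 kcal/mol, lies inside the margin.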